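`O=c1o[cH:4][c:1](-c2ccccc2)[cH:2][cH:3]1.FC(F)(F)[C:9]#[CH:8]>>O=C1O[C@@H:4]2[C:1](c3ccccc3)=[CH:2][C@H:3]1[C:9](C(F)(F)F)=[CH:8]2`

`O=c1o[cH:4][c:1](-c2ccccc2)[cH:2][cH:3]1.[CH:9]#[CH:8]>>O=C1O[C@H:4]2[C:1](c3ccccc3)=[CH:2][C@@H:3]1[CH:9]=[CH:8]2`

The two reactions shown share their class: either one, taken from left to right as drawn, is a Diels-Alder reaction of a 2-pyrone with an alkyne.

Both reactions have the same pyrone on the left-hand side: a six-membered ring of five carbons and one oxygen, with a carbonyl group beside that oxygen and a phenyl group on the ring. Within it, C4 is bonded to the ring oxygen, C3 to the carbonyl carbon, and C1, which carries the phenyl group, stands between C4 and C2. Beside the pyrone stands an alkyne whose two carbons are C8 and C9. The right-hand side of each reaction is one bicyclic molecule. It has two bonds that the left-hand side lacks, C3-C9 and C4-C8, and no bond between two atoms is gone. Among the bonds present on both sides, C9-C8 drops from a triple to a double bond, C3-C2 and C1-C4 each drop to a single bond, and C2-C1 rises to a double bond. C3 and C4 are now joined by three bridges of two atoms each: C2 and C1, C9 and C8, and the carbonyl carbon with the ring oxygen.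

The one group that is changed sits on C9: a trifluoromethyl group in the trifluoromethyl member, a hydrogen in the hydrogen member. On the left-hand side it stands directly on an alkyne carbon, an atom whose bonds change. On the right-hand side it stands on the same atom, at one end of the new bond C3-C9, with C8, an end of the new bond C4-C8, as its neighbour.

The structures of reactants and products were optimised once, at B3LYP-D3(BJ)/def2-SVP, and their harmonic frequencies come from that level too; the reaction energies compared come from the single level B3LYP-D3(BJ)/def2-SVP, for the gas phase; for both members the reaction energy is taken between the separate, relaxed molecules of the two sides, right-hand side less left-hand side; which member has the lower, that is the more negative, reaction energy is said only for differences above 1.0 kcal/mol; in the free energies the temperature is 298.15 K and each molecule is an ideal gas at 1 atm; a product that is one molecule has less free motion than the two reactants had, and only the free energy counts that loss of entropy.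

For the reaction energy in electronic energy the calculation returns -46.4 kcal/mol for the trifluoromethyl member and -40.3 kcal/mol for the hydrogen member; the difference comes to 6.1 kcal/mol, and the lower value belongs to the trifluoromethyl member.

In free energy the reaction energy of the trifluoromethyl member is -29.1 kcal/mol and that of the hydrogen member -24.2 kcal/mol; the two differ by 4.9 kcal/mol, with the trifluoromethyl member the lower.

The hydrogen member's reaction energy less the trifluoromethyl member's equals the energy of an exchange on paper, in which the hydrogen member's reaction runs forwards and the trifluoromethyl member's backwards.

As the kind of energy changes, the trifluoromethyl member's reaction energy shifts by +17.3 kcal/mol, the hydrogen member's by +16.1 kcal/mol; the difference between the two changes by 1.2 kcal/mol, from +6.1 kcal/mol to +4.9 kcal/mol.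

For 533 pairs from 315 reactions of the class, the median shift of a reaction energy is 17.9 kcal/mol in size, the median change of a difference 0.6 kcal/mol; eight in ten differences change by 1.9 kcal/mol or less; of 414 pairs with a lower member in electronic energy, that member is still the lower in free energy in 359, the other one in 2, and the call is too close in 53; this pair is part of that count.

If a further pair from the class is to be judged, no correction is applied: the difference in electronic energy is taken over in free energy, and eight times out of ten that misses by 1.9 kcal/mol or less; the ranking is kept in 359 of 414 ranked pairs; for a single reaction energy the median shift is 17.9 kcal/mol, two times the difference's 0.6 kcal/mol or more; agreement between the two settings is counted; the accuracy of the harmonic treatment is a separate matter.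

In this pair the difference changes by 1.2 kcal/mol, within the rule's 1.9 kcal/mol; in electronic energy as in free energy, the lower reaction energy belongs to the trifluoromethyl member.

How often such an estimate holds was counted on some computed cases of the class; for further cases it may hold less often.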